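Notes to self on the formyl shift with ring closure, `N/[CH:5]=[CH:9]/C[NH:6][CH:3]=O>>N[CH:5]([CH:3]=O)[CH:9]1C[NH:6]1`. What the forecaster could see: the two drawn structures, the list of bonds that change, the level and the medium. What it could not see: any energy, any length, any bond order from the calculation.

Reading the drawings myself. The reactant `N/[CH:5]=[CH:9]/C[NH:6][CH:3]=O` is an open chain. An amino group sits on C5, C5 is double-bonded to C9, and a methylene links C9 to N6, which carries the formyl carbon C3. In the product `N[CH:5]([CH:3]=O)[CH:9]1C[NH:6]1` the formyl group sits on C5, and N6, the methylene carbon and C9 make a three-membered ring. So C3-C5 forms, N6-C9 forms, N6-C3 breaks, and C5-C9 drops to a single bond. The reacting atoms C3, C5, C9 and N6 form a ring of four atoms at the transition state.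

The forecast, in short. The forecaster pictured C5 attacking C3 while the freed N6 would swing onto C9. The forecaster argued that cutting the amide bond with nothing to activate it should be costly, and that the enamine would give up its conjugation as C5 becomes saturated. It reasoned that a small ring in the product should make the product the less stable end, so the saddle point would sit toward the product side. The forecaster concluded that both new bonds should already be advanced there. It expected C3-C5 to be the longer of the two, since it thought N6-C9 should be close to closed once the formyl group is released. It also expected a compact geometry to add to the cost of the climb.

Now the geometry of the saddle point. The optimised structure has C3-C5 measuring 1.82 Å at the transition state. The forecast of 2.05 Å for C3-C5 is 0.23 Å longer than the calculated value. For reference, the same bond ends as C3-C5 measuring 1.53 Å at the product end of the path. The ring-closing contact shows up as N6-C9 measuring 1.81 Å at the transition state. On that distance: the forecast of 1.98 Å for N6-C9 is 0.17 Å longer than the calculated value. The amide bond starts as N6-C3 measuring 1.36 Å at the reactant end of the path and appears at the saddle point as N6-C3 measuring 1.59 Å at the transition state.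

How far along is each bond? A word on definitions: the charges are IAO charges and the bond orders are of Wiberg's kind, in the IAO basis, at B3LYP-D3(BJ)/def2-SVP. In those terms, C3-C5 stands at 62% of its change in bond order at the transition state, and N6-C9 stands at 53% of its change in bond order. For the amide bond, N6-C3 stands at 39% of its change in bond order. Also worth noting that on average the three forming and breaking bonds stand at 52% of their change in bond order. As for where the saddle point lies, the blind forecast that the transition state would be late does not hold: the saddle point is central.

Energies. Convention to remember: what follows is electronic energy at ωB97M-V/def2-TZVP on geometries from B3LYP-D3(BJ)/def2-SVP in the gas phase wherever nothing else is named, with each barrier counted from the minimum at the reactant end of the path. Between the two ends the calculation gives a 26.3 kcal/mol reaction energy in electronic energy between the minima at the two ends of the path at ωB97M-V/def2-TZVP//B3LYP-D3(BJ)/def2-SVP in the gas phase. The climb comes out as a barrier in electronic energy above the minimum at the reactant end of the path at ωB97M-V/def2-TZVP//B3LYP-D3(BJ)/def2-SVP in the gas phase that comes to 77.6 kcal/mol. The blind forecast of 47.0 kcal/mol for the barrier in electronic energy above the minimum at the reactant end of the path at ωB97M-V/def2-TZVP//B3LYP-D3(BJ)/def2-SVP in the gas phase lies 30.6 kcal/mol under the calculated value.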